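`FC(F)[C:5]#[N+:4][S-:2].FC(F)(F)[N:8]=[CH2:1]`

The labels C5, N8, S2 and C1 mark the bonds to be made in `FC(F)[C:5]#[N+:4][S-:2].FC(F)(F)[N:8]=[CH2:1]>>FC(F)[C:5]1=[N:4][S:2][CH2:1][N:8]1C(F)(F)F`. As drawn, from left to right, this step is a 1,3-dipolar cycloaddition of a nitrile sulfide to an imine. The left side has two molecules. One is the nitrile sulfide: C5 carries a difluoromethyl group and a triple bond to N4, and N4, drawn with a formal plus charge, is bonded to S2, drawn with a formal minus charge. The other is the imine: C1 is a methylene end with two hydrogens, double-bonded to N8, and N8 carries a trifluoromethyl group. The new bonds are C5-N8 and S2-C1. No bond breaks outright as drawn. C5-N4 is a triple bond on the left and a double bond on the right, and N8-C1 drops to a single bond. The right side is one neutral molecule with a five-membered ring made of C5, N4, S2, C1 and N8. In that ring, C5 has the difluoromethyl group as its one substituent, and N8 is bonded to C5, to C1 and to the carbon of the trifluoromethyl group. S2 and N4 bear no formal charge in the product. Both levels are run on one set of geometries, from B3LYP-D3(BJ)/def2-SVP; all energies are electronic energies in the gas phase; by reaction energy is meant the difference between the separate, relaxed molecules of the two sides. From B3LYP-D3(BJ)/def2-SVP to ωB97M-V/def2-TZVP this step's reaction energy goes from -46.8 kcal/mol to -52.7 kcal/mol, a shift of -5.9 kcal/mol. Within the class, over 69 counted steps, the median shift is -5.4 kcal/mol and eight of ten fall between -6.8 kcal/mol and -4.4 kcal/mol; this step, one of those counted, lies inside that span. For a further step of this class, take 5.4 kcal/mol off the value at B3LYP-D3(BJ)/def2-SVP, and the result estimates its reaction energy at ωB97M-V/def2-TZVP, usually to within 1.4 kcal/mol, as far as that span reaches from the median; such a margin covers the move from one level to the other and says nothing of the error left at the second. Applied to this step, the rule turns -46.8 kcal/mol into -52.2 kcal/mol (less 5.4 kcal/mol); the calculation at ωB97M-V/def2-TZVP has -52.7 kcal/mol; the difference, 0.5 kcal/mol, is inside the margin.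

How often such an estimate holds was counted on some computed cases of the class; for further cases it may hold less often.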